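Both reactions start from the same furan, `CC[c:7]1o[cH:6][cH:4][cH:1]1`, and both add an aldehyde across its ring. C7 carries the ethyl group, and C6 is the other carbon next to the ring oxygen. The step as drawn for the 2-chlorophenyl member is `CC[c:7]1o[cH:6][cH:4][cH:1]1.Clc1ccccc1[CH:3]=[O:2]>>CC[C@:7]12O[C@H:6]([CH:4]=[CH:1]1)[O:2][C@@H:3]2c1ccccc1Cl`. Two bonds form, C7-C3 and C6-O2. In the same step C1-C4 rises to a double bond, while C7-C1, C4-C6 and C3-O2 each drop to a single bond. At the transition state the reacting atoms form a ring of six atoms, endo in both members.

What differs is the group on C3. Above it is 2-chlorophenyl; in the other member it is dimethoxymethyl, with the partner `COC(OC)[CH:3]=[O:2]`. The group stands directly on a reacting atom, the aldehyde carbon at one end of the forming bond C7-C3. What does this swap do to the barrier, how far does each new bond get at the transition state, and where does the step end?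

The barrier comes before the rest. For the energies from here on, unless the sentence names something else, read every energy as electronic energy at ωB97M-V/def2-TZVP on geometries from B3LYP-D3(BJ)/def2-SVP in the gas phase and every barrier as measured from the separated molecules. In the calculation, going from the 2-chlorophenyl member to the dimethoxymethyl member lowers the barrier in electronic energy above the separated molecules at ωB97M-V/def2-TZVP//B3LYP-D3(BJ)/def2-SVP in the gas phase by 2.3 kcal/mol, from 22.2 kcal/mol to 19.9 kcal/mol.

How far has each new bond come at the saddle point? By bond order is meant the Wiberg bond order in the IAO basis, at B3LYP-D3(BJ)/def2-SVP. The place to start is C3, the carbon with the changed group. The two members are about the same in the mean share of their change in bond order that the two forming bonds have made and the share of its change in bond order that C7-C3 has made, all at the transition state.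

What about the other new bond, which closes from the carbonyl oxygen onto the ring carbon C6? The share of its change in bond order that C6-O2 has made at the transition state of the dimethoxymethyl member, 41%, is smaller than that at the transition state of the 2-chlorophenyl member, 49%.

Which of the two new bonds has come further in the dimethoxymethyl member? At the transition state of the dimethoxymethyl member, C6-O2 is less advanced than C7-C3.

How evenly do the two bonds change? The synchronicity at the transition state of the 2-chlorophenyl member, 0.90, is larger than that at the transition state of the dimethoxymethyl member, 0.80.

And where on the path does the saddle point lie? The transition state is central in both members.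

Where does the step end? The reaction energy in electronic energy between the separate, relaxed molecules of the two sides at ωB97M-V/def2-TZVP//B3LYP-D3(BJ)/def2-SVP in the gas phase for the dimethoxymethyl member, -3.1 kcal/mol, is lower than that for the 2-chlorophenyl member, 1.1 kcal/mol.

One more pair of barriers remains, from the method that supplied the geometries. The barrier in electronic energy above the separated molecules at B3LYP-D3(BJ)/def2-SVP in the gas phase for the dimethoxymethyl member, 18.2 kcal/mol, is lower than that for the 2-chlorophenyl member, 21.4 kcal/mol.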